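How high is the barrier of the step `CO[C:7](=[CH2:8])/[CH:6]=[CH:1]/OC(C)=O.C[C:4]#[C:2]C#N>>CO[C:7]1=[CH:6][C@H:1](OC(C)=O)[C:2](C#N)=[C:4](C)[CH2:8]1`, and how does its number change with the kind of energy, the level and the medium?

In the diene, C7 carries a methoxy group and is double-bonded to the methylene end C8. C7 is also joined to C6, which is double-bonded to C1, and C1 carries an acetoxy group. In the alkyne, C4 carries a methyl group, C2 carries a cyano group, and C4-C2 is a triple bond. In the drawn product, C8-C4 and C1-C2 are the new bonds. C7-C6 rises to a double bond, C8-C7 and C6-C1 each drop to a single bond, and C4-C2 drops to a double bond. The product holds a ring of six atoms.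

The step drawn here, read from left to right, is a Diels-Alder reaction with an alkyne as the dienophile.

The forecaster reasoned that the methoxy group would push density onto C8. It reasoned that the acetoxy group would enrich C8 as well. The cyano group should withdraw density and should make C4 the more electrophilic end. The forecaster argued that pairing C8 with C4 should lower the barrier. The methyl group and the alkyne itself were expected to add some cost. The forecaster judged that the activation would outweigh these penalties. For the overall change, the forecaster reasoned that two pi bonds would become two sigma bonds. It expected one of these to be the weak second pi bond of the alkyne. It argued that the lost conjugation of the diene would be more than repaid.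

For the numbers, energies are given in electronic energy at ωB97M-V/def2-TZVP//B3LYP-D3(BJ)/def2-SVP in the gas phase and a barrier is counted from the separated molecules, unless something else is named. The calculation gives a barrier of 20.8 kcal/mol at ωB97M-V/def2-TZVP//B3LYP-D3(BJ)/def2-SVP in the gas phase, in electronic energy, above the separated molecules. The blind forecast of 18.0 kcal/mol for the barrier in electronic energy above the separated molecules at ωB97M-V/def2-TZVP//B3LYP-D3(BJ)/def2-SVP in the gas phase came out 2.8 kcal/mol too low.

Beside this stands a barrier of 22.2 kcal/mol at ωB97M-V/def2-TZVP//B3LYP-D3(BJ)/def2-SVP in the gas phase, in electronic energy with zero-point energy, above the separated molecules. Next on the ladder comes a barrier of 21.5 kcal/mol at ωB97M-V/def2-TZVP//B3LYP-D3(BJ)/def2-SVP in the gas phase, in enthalpy, above the separated molecules. The free energy of activation is the difference in Gibbs energy between the saddle point and the separated molecules in a chosen standard state. The first such figure is a barrier of 35.1 kcal/mol at ωB97M-V/def2-TZVP//B3LYP-D3(BJ)/def2-SVP in the gas phase, in free energy (harmonic, 1 atm), above the separated molecules. The treatment of the low modes gives a barrier of 35.3 kcal/mol at ωB97M-V/def2-TZVP//B3LYP-D3(BJ)/def2-SVP in the gas phase, in free energy (low modes after Grimme, 1 atm), above the separated molecules. A change of standard state gives a barrier of 33.2 kcal/mol at ωB97M-V/def2-TZVP//B3LYP-D3(BJ)/def2-SVP in the gas phase, in free energy (harmonic, 1 M), above the separated molecules. Both changes at once give a barrier of 33.4 kcal/mol at ωB97M-V/def2-TZVP//B3LYP-D3(BJ)/def2-SVP in the gas phase, in free energy (low modes after Grimme, 1 M), above the separated molecules.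

Now the level of theory. Level after level on the same structures (the saddle point and the minima on both sides, from B3LYP-D3(BJ)/def2-SVP), the barrier in electronic energy above the separated molecules in the gas phase reads 12.6 kcal/mol at B3LYP-D3(BJ)/def2-SVP, 22.1 kcal/mol at B3LYP/6-31G(d), 19.1 kcal/mol at M06-2X/6-311+G(d,p) and 20.8 kcal/mol at ωB97M-V/def2-TZVP. Set against the level of the geometries, going from B3LYP-D3(BJ)/def2-SVP to B3LYP/6-31G(d)//B3LYP-D3(BJ)/def2-SVP, in electronic energy in the gas phase, raises the barrier, counted from the separated molecules, by 9.5 kcal/mol. In the same comparison, going from B3LYP-D3(BJ)/def2-SVP to M06-2X/6-311+G(d,p)//B3LYP-D3(BJ)/def2-SVP, in electronic energy in the gas phase, raises the barrier, counted from the separated molecules, by 6.5 kcal/mol.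

The solvent comes last. For acetonitrile, going from the gas phase to a conductor-like polarizable continuum model of acetonitrile at B3LYP-D3(BJ)/def2-SVP, in electronic energy, moves the barrier, counted from the separated molecules, by 0.9 kcal/mol: the two values count as about the same. With the second model, going from the gas phase to the SMD (solvation model based on density) continuum model of acetonitrile at B3LYP-D3(BJ)/def2-SVP, in electronic energy, moves the barrier, counted from the separated molecules, by 0.2 kcal/mol: the two values count as about the same. For toluene, going from the gas phase to a conductor-like polarizable continuum model of toluene at B3LYP-D3(BJ)/def2-SVP, in electronic energy, moves the barrier, counted from the separated molecules, by 0.5 kcal/mol: the two values count as about the same. With its second model, going from the gas phase to the SMD (solvation model based on density) continuum model of toluene at B3LYP-D3(BJ)/def2-SVP, in electronic energy, moves the barrier, counted from the separated molecules, by 0.5 kcal/mol: the two values count as about the same.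

The step leads to `COC1=C[C@H](OC(C)=O)C(C#N)=C(C)C1`. The path has a reaction energy of -64.6 kcal/mol at ωB97M-V/def2-TZVP//B3LYP-D3(BJ)/def2-SVP in the gas phase, in electronic energy, between the minima at the two ends of the path. The geometry level has a reaction energy of -59.9 kcal/mol at B3LYP-D3(BJ)/def2-SVP in the gas phase, in electronic energy, between the minima at the two ends of the path. The step has a reaction energy of -65.2 kcal/mol at ωB97M-V/def2-TZVP//B3LYP-D3(BJ)/def2-SVP in the gas phase, in electronic energy, between the separate, relaxed molecules of the two sides. The blind forecast of -52.0 kcal/mol for the reaction energy in electronic energy between the separate, relaxed molecules of the two sides at ωB97M-V/def2-TZVP//B3LYP-D3(BJ)/def2-SVP in the gas phase came out 13.2 kcal/mol too high.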